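`CO[C:1]([O:6][CH2:4][C:2](c1cccc(C#N)c1)=[CH2:3])=[S:5]`

Start with what sits around the reacting atoms. C1 carries a methoxy group, is double-bonded to the sulfur S5, and holds O6 by a single bond. O6 leads to the methylene C4, and C4 is joined to C2. C2 bears a benzene ring with a cyano group on it, and a double bond to the end methylene C3.

The reaction as drawn is `CO[C:1]([O:6][CH2:4][C:2](c1cccc(C#N)c1)=[CH2:3])=[S:5]>>CO[C:1](=[O:6])[S:5][CH2:3][C:2](c1cccc(C#N)c1)=[CH2:4]`.

The step drawn here, read from left to right, is a concerted [3,3] rearrangement of an O-allylic thiono compound to the S-allylic thiolo compound.

Reading the two sides against each other, S5-C3 forms and O6-C4 breaks. C1-O6 rises to a double bond and S5-C1 drops to a single bond. C4-C2 rises to a double bond and C2-C3 drops to a single bond. At the transition state the reacting atoms form a ring of six atoms, in a chair.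

So there is one saddle point to think about, and a chemist wants one number for it. How high does it stand? Which number deserves the name "the barrier"? Does the answer move with the kind of energy we choose?

What follows is electronic energy at ωB97M-V/def2-TZVP on geometries from B3LYP-D3(BJ)/def2-SVP in the gas phase wherever nothing else is named, with each barrier counted from the reactant at its lowest located minimum. The step has to clear a barrier of 30.4 kcal/mol in electronic energy above the reactant at its lowest located minimum at ωB97M-V/def2-TZVP//B3LYP-D3(BJ)/def2-SVP in the gas phase.

Real molecules vibrate, and that is the next thing to count. Zero-point energy is the energy of vibration that a molecule keeps even in its lowest vibrational state. With that term included, the step faces a barrier of 28.7 kcal/mol in electronic energy with zero-point energy above the reactant at its lowest located minimum at ωB97M-V/def2-TZVP//B3LYP-D3(BJ)/def2-SVP in the gas phase.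

Enthalpy comes next, and here the calculation arrives at a barrier of 28.4 kcal/mol in enthalpy above the reactant at its lowest located minimum at ωB97M-V/def2-TZVP//B3LYP-D3(BJ)/def2-SVP in the gas phase.

Free energy is the kind most of us reach for when we plan a reaction. The step has a barrier of 29.4 kcal/mol in free energy (harmonic, 1 atm) above the reactant at its lowest located minimum at ωB97M-V/def2-TZVP//B3LYP-D3(BJ)/def2-SVP in the gas phase.

The low modes can be handled another way, and that treatment puts the saddle point at a barrier of 29.2 kcal/mol in free energy (low modes after Grimme, 1 atm) above the reactant at its lowest located minimum at ωB97M-V/def2-TZVP//B3LYP-D3(BJ)/def2-SVP in the gas phase.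

The standard state is the remaining choice. With the harmonic treatment, the step carries a barrier of 29.4 kcal/mol in free energy (harmonic, 1 M) above the reactant at its lowest located minimum at ωB97M-V/def2-TZVP//B3LYP-D3(BJ)/def2-SVP in the gas phase. With the low modes after Grimme, it carries a barrier of 29.2 kcal/mol in free energy (low modes after Grimme, 1 M) above the reactant at its lowest located minimum at ωB97M-V/def2-TZVP//B3LYP-D3(BJ)/def2-SVP in the gas phase.

Where does the step lead once the saddle point is passed?

The step has a -14.7 kcal/mol reaction energy in electronic energy between the minima at the two ends of the path at ωB97M-V/def2-TZVP//B3LYP-D3(BJ)/def2-SVP in the gas phase.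

The geometry method shows a -12.8 kcal/mol reaction energy in electronic energy between the minima at the two ends of the path at B3LYP-D3(BJ)/def2-SVP in the gas phase.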